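Start at the reactant end of the path, before any bond has started to change. The step as drawn is `C1COC([CH2:1][N+:7]#[C-:6])O1>>C1COC([CH2:1][C:6]#[N:7])O1`. The step drawn here, read from left to right, is a rearrangement of an isocyanide to a nitrile.

The left-hand molecule, `C1COC([CH2:1][N+:7]#[C-:6])O1`, is built from a ring, a methylene group and an isocyanide group. The ring is five-membered, with three carbons and two oxygens. One of its carbons is bonded to both oxygens, and the other two carbons form a link that closes the ring from one oxygen to the other. The carbon between the oxygens carries one hydrogen and one substituent, and that substituent begins with the methylene carbon, C1. So C1 bears two hydrogens and has that ring carbon as its neighbour on one side, with the two ring oxygens one atom further out. On its other side, C1 is bonded to N7. N7 is joined by a triple bond to the terminal carbon C6. As drawn, N7 carries a formal positive charge and C6 a formal negative charge, and neither atom bears any substituent beyond those already named.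

The right-hand molecule, `C1COC([CH2:1][C:6]#[N:7])O1`, keeps the ring, the hydrogen on the carbon between the oxygens and the two hydrogens on C1 exactly as they were. What differs is the way round of the two-atom group at the end of the chain. C1 is now bonded to C6, and N7 is the terminal atom. The two atoms of the group are joined by a triple bond in both drawings, and the right-hand drawing carries no formal charges.

Reading the two drawings against each other leaves two changes of bonding. The C1-C6 bond forms. The C1-N7 bond breaks. Both of these bonds end on C1, the one atom that changes its partner, and all other connections in the molecule stay as drawn. The path of the calculation runs from one saddle point down to these two structures.

At B3LYP-D3(BJ)/def2-SVP in the gas phase: electronic energies, counted from the minimum at the reactant end of the path; a bond's progress is the share made of its change in Wiberg bond order between the path's two ends. 44.7 kcal/mol up to the saddle point, -20.9 kcal/mol from end to end of the path. The saddle point has C1-C6 at 1.80 Å (bond order 0.54) and C1-N7 at 1.85 Å (bond order 0.45). On the mean the two forming and breaking bonds have come 53% of their way at the saddle point; the 195 steps of its class computed alike show a median of 61%, eight of ten between 53% and 62%: this step lies at the lower edge of that span, within a point of its end. Three classes computed alike, in the order of their median reaction energies, each with that median and with the median of how far the bonds have come at its saddle points: a 1,3-dipolar cycloaddition of a nitrile ylide to an alkyne, 46 steps: -91.5 kcal/mol, 16%; this step's class, 195 steps: -19.3 kcal/mol, 61%; an ester pyrolysis (syn elimination of an acid from a carboxylic or carbonic ester), 54 steps: +9.6 kcal/mol, 53%. Eight of ten or more of the steps of this step's class keep within 8 points of its median; allow for as much on a next step of the class.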